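`O=C1CC[N+:2](=[CH2:6])[N-:5]1.c1csc([C:1]#[CH:7])c1>>O=C1CC[N:2]2[CH2:6][C:1](c3cccs3)=[CH:7][N:5]12`

`O=C1CC[N+:2](=[CH2:6])[N-:5]1.FC(F)(F)[C:1]#[CH:7]>>O=C1CC[N:2]2[CH2:6][C:1](C(F)(F)F)=[CH:7][N:5]12`

The two reactions drawn here belong to one class: read from left to right, each is a 1,3-dipolar cycloaddition of an azomethine imine to an alkyne.

Both reactions start from the same azomethine imine, `[CH2:6]=[N+:2]1CCC(=O)[N-:5]1`, a five-membered ring of two nitrogens and three carbons, one of which is a carbonyl carbon. N5 carries the formal negative charge and is bonded to that carbonyl carbon and to N2. N2 carries the formal positive charge and a double bond to the exocyclic methylene carbon C6. The partner in each reaction is a terminal alkyne with the triple bond C1-C7, and C7 bears a hydrogen. In both the 2-thienyl member and the trifluoromethyl member, two bonds form: C6-C1 and N5-C7. No bond breaks as drawn. C6-N2 drops to a single bond, and C1-C7 is a double bond in the product. The one group that is changed stands directly on C1, a reacting atom that acquires a new bond. In the 2-thienyl member it is a thiophene ring, joined through the carbon next to its sulfur; in the trifluoromethyl member it is a carbon bearing three fluorines. The 2-thienyl member gives `O=C1CC[N:2]2[CH2:6][C:1](c3cccs3)=[CH:7][N:5]12` and the trifluoromethyl member gives `O=C1CC[N:2]2[CH2:6][C:1](C(F)(F)F)=[CH:7][N:5]12`. Each product is an uncharged bicycle whose new five-membered ring runs through N2, C6, C1, C7 and N5 and shares both nitrogens with the original ring.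

One set of geometries, from B3LYP-D3(BJ)/def2-SVP, serves both levels; a gap is called only where it is larger than 1.0 kcal/mol; the barriers are given in electronic energy, in the gas phase; the zero of both barriers is the separated molecules. At M06-2X/def2-TZVP the calculation gives 11.1 kcal/mol for the 2-thienyl member and 4.5 kcal/mol for the trifluoromethyl member; the trifluoromethyl member's is the lower by 6.6 kcal/mol. At ωB97M-V/def2-TZVP, the 2-thienyl member has a barrier of 9.9 kcal/mol and the trifluoromethyl member one of 3.7 kcal/mol; the gap is 6.2 kcal/mol, and the lower barrier is the trifluoromethyl member's. Set against M06-2X/def2-TZVP, ωB97M-V/def2-TZVP moves the 2-thienyl member's barrier by -1.2 kcal/mol and the trifluoromethyl member's by -0.8 kcal/mol; taken as the trifluoromethyl member's barrier less the 2-thienyl member's, the gap is -6.6 kcal/mol at M06-2X/def2-TZVP and -6.2 kcal/mol at ωB97M-V/def2-TZVP, a move of 0.4 kcal/mol. With 158 pairs of 167 reactions of this class counted, the median size of a barrier's move is 1.0 kcal/mol, that of a gap's move 0.2 kcal/mol; 0.3 kcal/mol or less is the move of eight gaps in ten; of the 119 pairs whose gap is called at M06-2X/def2-TZVP, the order at ωB97M-V/def2-TZVP is the same in 119, the reverse in none and too close to call in none; this pair is among those counted. With a further pair of the class in view, the gap at ωB97M-V/def2-TZVP is estimated as the gap at M06-2X/def2-TZVP, plus or minus 0.3 kcal/mol in eight cases of ten; a single barrier is another matter: its median move, 1.0 kcal/mol, is at least twice the gap's, 0.2 kcal/mol; none of these numbers says how accurate either level is. Here the gap moves by 0.4 kcal/mol, which is beyond the allowance of 0.3 kcal/mol; the order of the two holds, with the trifluoromethyl member the lower at M06-2X/def2-TZVP as at ωB97M-V/def2-TZVP.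

How often such an estimate holds was counted on some computed cases of the class; for further cases it may hold less often.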